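You asked what moves in this molecule, and the answer begins with what stays: every bond present at the start of the step is present at its end, and the indole, the acetyl group, the amide link and the fluorinated benzoic acid ring all keep their connections. Here is the molecule: `CC(=O)n1c2ccccc2[c:1]([C:8](=[O:3])[NH:7][c:5]2c(F)ccc(C(=O)O)[cH:2]2)[cH:6]1`. The motion is a rotation about the bond from carbon to nitrogen of an N-aryl amide. The axis is C8-N7, the link between the carbonyl carbon and the amide nitrogen. Both geometries and energies stem from a neural network potential, OrbMol v2. Look first at what sits on each end of that axis. C8 carries the carbonyl oxygen O3 and is bonded to C1, a carbon of the indole ring; C6 stands beside C1 and leads on to the indole nitrogen, which bears the acetyl group. N7 carries the hydrogen H7 and the ring carbon C5. That benzene ring has a fluorine on the carbon next to C5 on one side; on the other side lies C2, and the carbon beyond C2 bears the carboxylic acid.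

The drawing leaves some questions open. Which group faces O3 at each end? Does N7 keep its shape during the turn? Do the rings on either side stay still? How high does the barrier lie?

Take the shape first. In the starting form C5 stands on the side of O3, and in the final form H7 does. The dihedral angle O3-C8-N7-H7 passes from about 165° in the starting form to 69° at the top of the barrier and to about 10° in the final form. The dihedral angle O3-C8-N7-C5 is about 0° in the starting form, -61° at the top of the barrier and about -165° in the final form. At the top of the barrier C5 and H7 straddle the carbonyl plane and lean toward O3. C8-N7 moves from 1.38 Å through 1.45 Å at the top of the barrier to 1.38 Å. The angle sum at N7 reads about 340° at the top of the barrier, against 359° in the starting form and 360° in the final form.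

Now go to the indole side. C8-C1 comes to 1.45 Å at the top of the barrier, against 1.48 Å in the starting form and 1.48 Å in the final form. In the starting form the twist about C1-C8 (zero when flat) is about 25°, at the top of the barrier about 5°, in the final form about 30°. A turn about C1-C8 comes with the motion.

Cross over to the fluorinated ring. In the starting form the twist about N7-C5 (zero when flat) is about 15°, at the top of the barrier about 35°, in the final form about 35°. A turn about N7-C5 comes with the motion. Just one of the two ways over the top was computed.

That completes the geometry, and the energies come next. OrbMol v2 was fitted to ωB97M-V in def2-TZVPD. Read the numbers on this footing. The zero is the first minimum, in gas-phase electronic energy. The path crosses a saddle point 10.5 kcal/mol above the start. The path was traced from a single starting conformer. The step ends 2.4 kcal/mol above its start, and that leaves a return barrier of 8.1 kcal/mol.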